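`CC(C)/[CH:6]=[S+:4]/[O-:8].C[C:3](C(F)(F)F)=[CH2:9]>>CC(C)[C@@H:6]1[S:4][O:8][C@:3](C)(C(F)(F)F)[CH2:9]1`

`CC(C)/[CH:6]=[S+:4]/[O-:8].C[C:3](C1CC1)=[CH2:9]>>CC(C)[C@@H:6]1[S:4][O:8][C@:3](C)(C2CC2)[CH2:9]1`

One class holds both reactions shown: taken from left to right as drawn, either one is a 1,3-dipolar cycloaddition of a sulfine (a thiocarbonyl oxide) to an alkene.

One group on the alkene is swapped between these two reactions: the trifluoromethyl member carries a trifluoromethyl group on C3, and the cyclopropyl member carries a cyclopropyl group there. On the left-hand side of each stand two separate molecules. One is the sulfine, with C6, which bears an isopropyl group, double-bonded to S4; S4 is drawn positive and its oxygen, O8, negative. The other is the alkene, with a methylene end, C9, double-bonded to C3, and C3 also holds a methyl group and the swapped group. On the right-hand side stands one molecule, a neutral five-membered ring running C6, S4, O8, C3, C9 and back to C6. Two new bonds make that ring: C6-C9 forms and O8-C3 forms. C6-S4 drops to a single bond, and C9-C3 drops to a single bond. The formal charges on S4 and O8 are gone. The swapped group sits directly on C3, an atom whose bonds change: on the left-hand side on a carbon of the double bond, on the right-hand side on the ring carbon bonded to O8 and C9.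

Gas phase and electronic energy are common to the four reaction energies; the same structures, those optimised at B3LYP-D3(BJ)/def2-SVP, are used at both levels; lower means more negative or less positive, and a lower member is named only where the two differ by more than 1.0 kcal/mol; a reaction energy is, for both members, the difference between the separate, relaxed molecules of the two sides, left-hand side subtracted from right-hand side. At M06-2X/def2-TZVP the trifluoromethyl member shows a reaction energy of -37.7 kcal/mol, the cyclopropyl member one of -39.3 kcal/mol: a difference of 1.6 kcal/mol, and the cyclopropyl member lies lower. At ωB97M-V/def2-TZVP the reaction energy of the trifluoromethyl member is -37.4 kcal/mol and that of the cyclopropyl member -39.0 kcal/mol; the difference comes to 1.6 kcal/mol, and the lower value belongs to the cyclopropyl member. On paper, the cyclopropyl member's reaction forwards and the trifluoromethyl member's backwards add up to an exchange, whose energy is the cyclopropyl member's reaction energy less the trifluoromethyl member's. Between M06-2X/def2-TZVP and ωB97M-V/def2-TZVP the shifts in reaction energy are +0.3 kcal/mol for the trifluoromethyl member, +0.3 kcal/mol for the cyclopropyl member: the difference stays at -1.6 kcal/mol, the same to the tenth. For 480 pairs from 376 reactions of the class, the median sizes are 0.6 kcal/mol for the shift of a reaction energy and 0.3 kcal/mol for the change of a difference; in eight pairs out of ten the change stays at 0.7 kcal/mol or less; 354 pairs can be ranked at M06-2X/def2-TZVP, and at ωB97M-V/def2-TZVP the ranking is unchanged in 334, reversed in none and lost, as too close, in 20; that count includes this pair. For one more pair from the class, the difference at M06-2X/def2-TZVP is kept as the estimate at ωB97M-V/def2-TZVP, with 0.7 kcal/mol either way covering eight cases out of ten; in 334 of the 354 ranked pairs the lower member stays the same; single reaction energies are shifted at least twice as much, 0.6 kcal/mol against 0.3 kcal/mol in the median; whether either level is right in itself, these counts do not say. In this pair the difference is the same to the tenth at both settings, within the rule's 0.7 kcal/mol; and the cyclopropyl member keeps the lower reaction energy from M06-2X/def2-TZVP to ωB97M-V/def2-TZVP.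

How often such an estimate holds was counted on some computed cases of the class; for further cases it may hold less often.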